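The bonds to be made and broken are those of `[H]/[N:5]=[C:1]([OH:6])\[CH:3]=[C:7](/C)N>>C[C:7](N)([OH:6])[CH:3]=[C:1]=[NH:5]`: C7-O6 forms and C1-O6 breaks. The steps classed with this one are steps that start from one molecule, taken from two public data sets and computed anew; they share one pattern of bonds with it: a carbon-oxygen bond forms, a carbon-oxygen bond breaks, a carbon-carbon single bond becomes a double bond and a carbon-carbon double bond becomes a single bond. The sorting looks at the changing bonds and at which of them share an atom, at nothing beyond in the molecule; the members hold up to 10 non-hydrogen atoms. The reactant is an open chain. C1 bears the hydroxyl group, whose oxygen is O6, and a double bond to N5, and N5 carries one hydrogen. A single bond joins C1 to C3, a carbon with one hydrogen. C3 is joined by a double bond to C7, and C7 bears a methyl group and an amino group. C1, C3 and C7 make a three-carbon stretch, and the hydroxyl group passes from the C1 end of it to the C7 end. One molecule enters the step and one molecule leaves it. At the saddle point, four of the five labelled atoms form a ring and the fifth lies outside it. C7-C3 drops to a single bond, and C1-C3 rises to a double bond. The product, `C[C:7](N)([OH:6])[CH:3]=[C:1]=[NH:5]`, is a ketenimine: C1 stands between two double bonds and bears no substituent of its own, while C7, now saturated, bears hydroxyl, methyl and amino groups. Gas phase, electronic energies, barriers from the minimum at the reactant end of the path; the geometries come from B3LYP-D3(BJ)/def2-SVP. The barrier of this step: 65.2 kcal/mol at M06-2X/def2-TZVP; 61.9 kcal/mol at ωB97M-V/def2-TZVP; the move, -3.3 kcal/mol. The class's own record, 302 steps computed alike: a median move of -3.6 kcal/mol, eight of ten from -4.7 kcal/mol to -2.9 kcal/mol: this step lies inside that span. An estimate for a next step of the class computed alike: its barrier at M06-2X/def2-TZVP and the class's median on top, 1.1 kcal/mol either way, for the barrier at ωB97M-V/def2-TZVP; eight of ten or more of the counted steps bear that out. If nothing is added, this step's barrier at M06-2X/def2-TZVP is 3.3 kcal/mol off the one at ωB97M-V/def2-TZVP; the sum with the median, 61.6 kcal/mol, is 0.3 kcal/mol off, within the allowance. The 302 steps counted include this step.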